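Which bonds have to be made and broken in `CC(C)[C:4]#[N+:3][N-:7]/[C:6](C)=[N:5]/c1ccccc1>>CC(C)[c:4]1[n:5](-c2ccccc2)[c:6](C)[n:7][n:3]1`? C4-N5 forms, and it is the one new bond; as drawn, none breaks. C6-N5 drops to a single bond and N7-C6 rises to a double bond. C4-N3 is drawn triple on the left and stands in the ring on the right. The isopropyl group stays on C4, the phenyl group on N5 and the methyl group on C6. The five atoms C4, N5, C6, N7 and N3 make up the ring of the product. The step drawn here, read from left to right, is a ring closure of an N-imidoyl nitrile imine to a 4H-1,2,4-triazole.

Where do the structures come from? The saddle point and the minima on both sides were optimised at B3LYP-D3(BJ)/def2-SVP, and every other level here is a single point on those structures.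

How high is the barrier at the level of the geometries, and what separates the two ends? Energies are given in electronic energy at B3LYP-D3(BJ)/def2-SVP in the gas phase and a barrier is counted from the minimum at the reactant end of the path, unless something else is named. The calculation gives the step a 3.8 kcal/mol barrier at B3LYP-D3(BJ)/def2-SVP in the gas phase, in electronic energy, above the minimum at the reactant end of the path. Its two ends are separated by a reaction energy of -51.2 kcal/mol at B3LYP-D3(BJ)/def2-SVP in the gas phase, in electronic energy, between the minima at the two ends of the path.

What does B3LYP/6-31G(d) give on those same structures? The computed step now has a 4.9 kcal/mol barrier at B3LYP/6-31G(d)//B3LYP-D3(BJ)/def2-SVP in the gas phase, in electronic energy, above the minimum at the reactant end of the path. Between its ends stands a reaction energy of -49.1 kcal/mol at B3LYP/6-31G(d)//B3LYP-D3(BJ)/def2-SVP in the gas phase, in electronic energy, between the minima at the two ends of the path. In electronic energy in the gas phase, the change from B3LYP-D3(BJ)/def2-SVP to B3LYP/6-31G(d)//B3LYP-D3(BJ)/def2-SVP raises the barrier, counted from the minimum at the reactant end of the path, by 1.1 kcal/mol.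

Which numbers belong to PBE0-D3(BJ)/def2-SVP? Here the computed step has a 4.0 kcal/mol barrier at PBE0-D3(BJ)/def2-SVP//B3LYP-D3(BJ)/def2-SVP in the gas phase, in electronic energy, above the minimum at the reactant end of the path. Its ends are separated by a reaction energy of -56.2 kcal/mol at PBE0-D3(BJ)/def2-SVP//B3LYP-D3(BJ)/def2-SVP in the gas phase, in electronic energy, between the minima at the two ends of the path. In electronic energy in the gas phase, the change from B3LYP-D3(BJ)/def2-SVP to PBE0-D3(BJ)/def2-SVP//B3LYP-D3(BJ)/def2-SVP moves the barrier, counted from the minimum at the reactant end of the path, by 0.2 kcal/mol: the two values count as about the same.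

And with the basis set changed, what does PBE0-D3(BJ)/def2-TZVP give? This single point yields a 3.8 kcal/mol barrier at PBE0-D3(BJ)/def2-TZVP//B3LYP-D3(BJ)/def2-SVP in the gas phase, in electronic energy, above the minimum at the reactant end of the path. For the two ends it yields a reaction energy of -55.1 kcal/mol at PBE0-D3(BJ)/def2-TZVP//B3LYP-D3(BJ)/def2-SVP in the gas phase, in electronic energy, between the minima at the two ends of the path. In electronic energy in the gas phase, the change from B3LYP-D3(BJ)/def2-SVP to PBE0-D3(BJ)/def2-TZVP//B3LYP-D3(BJ)/def2-SVP moves the barrier, counted from the minimum at the reactant end of the path, by 0.0 kcal/mol: the two values count as about the same.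

One level remains: what does ωB97M-V/def2-TZVP give? On the same structures the step has a 2.6 kcal/mol barrier at ωB97M-V/def2-TZVP//B3LYP-D3(BJ)/def2-SVP in the gas phase, in electronic energy, above the minimum at the reactant end of the path. Its two ends are separated by a reaction energy of -58.0 kcal/mol at ωB97M-V/def2-TZVP//B3LYP-D3(BJ)/def2-SVP in the gas phase, in electronic energy, between the minima at the two ends of the path. In electronic energy in the gas phase, the change from B3LYP-D3(BJ)/def2-SVP to ωB97M-V/def2-TZVP//B3LYP-D3(BJ)/def2-SVP lowers the barrier, counted from the minimum at the reactant end of the path, by 1.2 kcal/mol.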